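How high is the barrier in this step, and what does its transition state look like: `COC(=O)[C:7](C(C)=O)=[N+:5]=[N-:8].C/[CH:9]=[CH:3]\CC#N>>COC(=O)[C@:7]1(C(C)=O)[N:5]=[N:8][C@H:9](C)[C@@H:3]1CC#N`?

Start with what a forecaster could see and what it could not. It had the structures, the bonds that change, the level, the medium and the question, and it saw no number of the calculation. So it worked from the drawing alone, and we should read that drawing before anything else.

The step drawn here, read from left to right, is a 1,3-dipolar cycloaddition of a diazo compound to an alkene.

Partner A is `COC(=O)[C:7](=[N+:5]=[N-:8])C(C)=O`, which bears N5, C7 and N8, and partner B is `C/[CH:9]=[CH:3]\CC#N`, which bears C3 and C9.

In the drawing, C7 carries an ester group and an acetyl group, C9 carries a methyl group, and C3 carries a cyanomethyl arm. C7-C3 and N8-C9 form, and the product has a five-membered ring made of C7, N5, N8, C9 and C3. C3-C9 drops to a single bond, and C7-N5 drops to a single bond.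

Now follow the forecaster's reasoning. The forecaster reasoned that the ester group and the acetyl group would pull electron density out of the diazo unit. It thought that N8 would be the most electrophilic end of the dipole. It reasoned that the cyano group would exert only a mild inductive pull on the alkene and that the alkene would donate into the dipole. From this one would expect N8-C9 to be the shorter of the two new contacts at the transition state. The forecaster reasoned that the two carbonyl substituents on C7 would delay its contact with C3. It concluded that C7-C3 would be the longer contact. For the barrier, the forecaster argued that the alkene was only weakly activated and that the two acceptors would cost the dipole part of its nucleophilic character. The forecaster also thought that those acceptors would stabilize the charge developing at N8 and C7, and it reasoned its way to one figure above the complex. The forecaster expected both new bonds to be long relative to their final values at the transition state. It concluded that the transition state would be central.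

Now let us turn to the calculation, one item at a time. The path has a single stage, and its saddle point has a single imaginary frequency of 475i cm-1.

Take the carbon-carbon contact to begin with. The optimised structure has C7-C3 measuring 2.25 Å at the transition state. The forecast of 2.45 Å for C7-C3 is 0.20 Å longer than the calculated value.

On the nitrogen side of the ring, the same structure has N8-C9 measuring 1.99 Å; the forecast of 2.15 Å for N8-C9 is 0.16 Å longer than the calculated value. For comparison, the finished ring has C7-C3 measuring 1.56 Å at the product end of the path and N8-C9 measuring 1.48 Å.

Lengths are one measure, and bond orders are another. Bond orders are Wiberg bond orders in the IAO basis and charges are IAO charges, at B3LYP-D3(BJ)/def2-SVP. The saddle point carries a C7-C3 bond order of 0.37 at the transition state and an N8-C9 bond order of 0.47. The other bonds of the reacting ring show a C7-N5 bond order of 1.16, a C3-C9 bond order of 1.40 and an N5-N8 bond order of 2.24.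

How far have the new bonds come? C7-C3 stands at 39% of its change in bond order, and N8-C9 stands at 48% of its change in bond order. The two forming bonds have made 44% of their change in bond order on average, with a synchronicity of 0.90 at the transition state. The motion across the saddle point can be read as well: C7-C3 makes up 50% of the stretching of the two forming bonds in the imaginary mode, and N8-C9 makes up 50% of the stretching of the two forming bonds in the imaginary mode. Turning to where the saddle point stands on the path, the blind forecast that the transition state would be central holds: the transition state is central.

Next come the frontier orbitals of the two partners. Partner B offers the HOMO of partner B at -7.4 eV at B3LYP-D3(BJ)/def2-SVP, and partner A offers the LUMO of partner A at -2.3 eV at B3LYP-D3(BJ)/def2-SVP. The opposite pairing uses the HOMO of partner A at -7.2 eV at B3LYP-D3(BJ)/def2-SVP and the LUMO of partner B at -0.2 eV at B3LYP-D3(BJ)/def2-SVP. The gap from the HOMO of partner B to the LUMO of partner A at B3LYP-D3(BJ)/def2-SVP, 5.1 eV, is smaller than the gap from the HOMO of partner A to the LUMO of partner B at B3LYP-D3(BJ)/def2-SVP, 7.0 eV. At the saddle point itself, partner B has given up 0.05 e of charge at the transition state, and partner A has taken up 0.05 e of charge at the transition state.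

That leaves the energies, and here we need to fix the terms. The setting, unless another is named: electronic energy, ωB97M-V/def2-TZVP//B3LYP-D3(BJ)/def2-SVP, the gas phase, with a barrier measured from the complex of the two partners.

It helps to see the cost and the return of reaching the saddle point. The 32.9 kcal/mol of electronic energy to distort partner A, the 13.8 kcal/mol of electronic energy to distort partner B and the electronic interaction energy of -29.7 kcal/mol between them add up to the barrier of 17.0 kcal/mol in electronic energy above the separated molecules at B3LYP-D3(BJ)/def2-SVP in the gas phase.

Across the whole step, the calculation arrives at a reaction energy of -13.4 kcal/mol between the minima at the two ends of the path, in electronic energy at ωB97M-V/def2-TZVP//B3LYP-D3(BJ)/def2-SVP in the gas phase.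

So to your question on the height: the step has a barrier of 30.7 kcal/mol above the complex of the two partners, in electronic energy at ωB97M-V/def2-TZVP//B3LYP-D3(BJ)/def2-SVP in the gas phase. The blind forecast of 22.0 kcal/mol for the barrier in electronic energy above the complex of the two partners at ωB97M-V/def2-TZVP//B3LYP-D3(BJ)/def2-SVP in the gas phase lies 8.7 kcal/mol under the calculated value.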